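`[RhH2+:1]<-1<-2(<-[OH:5]C)(<-[CH2:7]=[CH:6]1[C@]1(CC[C@]3([C@H](C)CC[C@@]3(C)[C@@H]1C)C)[OH:8])<-[P:4](C)(C)CC[P:3]2(C)C`

Through this step P3, P4, the methanol oxygen and the remaining hydride all stay on Rh1, and the pair of fused carbon rings with its hydroxyl at O8 passes across untouched.

`[RhH2+:1]<-1<-2(<-[OH:5]C)(<-[CH2:7]=[CH:6]1[C@]1(CC[C@]3([C@H](C)CC[C@@]3(C)[C@@H]1C)C)[OH:8])<-[P:4](C)(C)CC[P:3]2(C)C>>[RhH+:1]<-1([C@H:6]([C@@]2([C@@H](C)[C@@]3(CC[C@H]([C@]3(C)CC2)C)C)[OH:8])[CH3:7])(<-[P:3](C)(CC[P:4]1(C)C)C)<-[OH:5]C`

What happens here is a hydride shift from a cationic rhodium dihydride to the end carbon of a bound alkene. In the starting complex Rh1 carries bis(dimethylphosphino)ethane and methanol, and the complex is a cation with one charge, treated without a counterion. C6 is the inner alkene carbon and C7 its terminal partner; the ring carbon beside C6 carries hydroxyl O8. The alkene starts lined up with the bond from Rh1 to H1, so no turn is in the barrier. The origin of the coordinates and energies is OrbMol v2 (a neural network potential).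

A forecast was made from a note on the starting form, the drawing and the kind of step, with no number in view. The forecaster read the metal as a cationic rhodium centre under a strongly donating chelate, and judged that H1 had only to slide onto C7 while C6 stayed on the metal as a secondary alkyl. Migration to an alkene at such a centre seemed easy, as the spherical orbital of hydrogen can bond in both directions at once and the positive charge makes the alkene a good acceptor. Against this the forecaster set the fully substituted carbon beside C6, which was thought to press on the methyl groups on phosphorus and push the barrier up a little. The product looked like an alkyl hydride with an open site, a cost that the new carbon-hydrogen and metal-carbon sigma bonds and some weak contact at O8 were thought to outweigh, leaving the step moderately downhill. A downhill step pointed to an early to mid-way saddle point, with H1 still firmly held by the metal.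

OrbMol v2 approximates ωB97M-V/def2-TZVPD, and a small network taught at this level on like steps corrected the electronic energies. One arrangement of the ligands was computed, and the electronic energies contain no zero-point energy, and a hydrogen moves in this step. Energies are gas-phase electronic energy, measured from the starting minimum. The path crosses a 3.4 kcal/mol barrier. The path was followed from a single initial conformer. For the barrier the forecast came to 7.0 kcal/mol, 3.6 kcal/mol too high. The step ends 1.1 kcal/mol below its start, which leaves a return barrier of 4.5 kcal/mol. The guess for the end minus the start, -7.0 kcal/mol, ended up 5.9 kcal/mol too low.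

C7-H1 forms, and Rh1-H1 and Rh1-C7 pass into an agostic contact. Rh1-H1 goes from 1.57 Å through 1.61 Å at the saddle to 1.80 Å, and on Rh1-H1 at the saddle point the forecaster said 1.68 Å, which is 0.07 Å too long. No length is given for C7-H1 in the transition state, where the method is less certain. C7-H1 is 1.20 Å at the end. The drawing omits it, but at the end H1 and C7 are still held by Rh1, an agostic contact. At the saddle point Rh1-C7 reads 2.24 Å; it is 2.29 Å at the start and 2.30 Å at the end. The alkene carbons follow H1: Rh1-C6 is 2.18 Å at the saddle and 2.09 Å at the end, while C6-C7 is 1.37 Å at the start, 1.42 Å in the transition structure and 1.49 Å at the end. The chelate answers at both ends: at the start Rh1-P3 is 2.39 Å, at the transition state 2.35 Å, at the end 2.26 Å, and at the start Rh1-P4 is 2.24 Å, at the transition state 2.30 Å, at the end 2.35 Å. The angle C6-Rh1-H1 reads about 80° at the transition state, against about 100° at the start and 70° at the end. The methanol carries H5 towards O8 of the ring frame: the contact H5···O8 is 1.7 Å at all three points.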